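Let us begin at the reactant end of the path, before any bond has started to change. Here is the whole step, with its reacting atoms labelled: `CC(=O)c1cc[c:5](-[c:8]2[n:2][o:9][c:7](=O)[o:3]2)o1>>CC(=O)c1cc[c:5]([N:2]=[C:8]=[O:3])o1.O=[C:7]=[O:9]`. What do you have on the left? One molecule, `CC(=O)c1cc[c:5](-[c:8]2[n:2][o:9][c:7](=O)[o:3]2)o1`, built from two five-membered rings joined through the bond C5-C8. One of these is a furan ring, and C5 is one of its two carbons attached to the ring oxygen. The other such carbon carries the acetyl group. The second ring runs C8, N2, O9, C7, O3 and back to C8. And on the right? Two molecules: `CC(=O)c1ccc(N=C=O)o1`, where the furan ring and its acetyl group reappear as drawn, and `O=C=O`, which is carbon dioxide.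

The step drawn here, read from left to right, is a loss of carbon dioxide from a dioxazolone to an isocyanate (the Lossen type).

Now look closely at the reacting atoms. What does each one carry? C5 has the furan ring oxygen on one side and a ring carbon on the other, and C8 is its third neighbour. C8 sits in the second ring between N2 and O3. N2 carries no group outside that ring, and neither do O9 and O3. C7 lies between O9 and O3 and bears a carbonyl oxygen outside the ring.

Which bonds must change to get from left to right? Count them. One new bond is needed: C5-N2 forms, which puts the furan carbon on nitrogen. Three bonds go: C5-C8 breaks, N2-O9 breaks and C7-O3 breaks. What becomes of the second ring? It is opened at two places, and its atoms part into two sets. N2, C8 and O3 stay on the furan as the isocyanate chain, and C8-O3 rises to a double bond. C7 departs with O9 and its carbonyl oxygen, and O9-C7 rises to a double bond. That accounts for every labelled atom on both sides of the arrow.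

Counted from the minimum at the reactant end of the path, the energies are electronic, at B3LYP-D3(BJ)/def2-SVP in the gas phase; how far a bond has come is measured by the share made of its change in Wiberg bond order from end to end of the path. This step's barrier is 40.2 kcal/mol and its reaction energy -49.5 kcal/mol. The saddle point has C5-N2 at 2.11 Å (bond order 0.18), C5-C8 at 1.50 Å (bond order 0.89), N2-O9 at 1.91 Å (bond order 0.37) and C7-O3 at 2.09 Å (bond order 0.22). There the four forming and breaking bonds have come 44% of their way on the mean; in its class, 65 steps computed alike, the median is 45% and eight of ten lie between 44% and 46%: this step lies at the lower edge of that span, within a point of its end. Cut in two at their median reaction energy, -46.0 kcal/mol, these steps stand so: the more downhill half has its saddle points at a median of 45%, the other half at 46%: within a point of each other: in this class the two halves do not part; this step is of the more downhill half. Three classes, computed alike and ordered by their median reaction energies, each with that median and, behind it, the median of how far the bonds have come at its saddle points: this step's own class, 65 steps: -46.0 kcal/mol, 45%; 174 steps of the kind a 6 pi electrocyclic ring closure: -22.7 kcal/mol, 40%; 44 steps of the kind a loss of carbon dioxide from a 1,3,4-oxathiazol-2-one to a nitrile sulfide: +8.6 kcal/mol, 62%. Eight of ten or more of the steps of this step's class keep within one point of its median; allow for as much on a next step of the class.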